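Start with what sits at the reacting atoms in `CC(=O)[C:5]#[N+:1][O-:6].C[C:2]#[C:9]CO>>CC(=O)[c:5]1[n:1][o:6][c:2](C)[c:9]1CO`: an acetyl group on C5, a methyl group on C2 and a hydroxymethyl group on C9. The step drawn here, read from left to right, is a 1,3-dipolar cycloaddition of a nitrile oxide to an alkyne.

The nitrile oxide is `CC(=O)[C:5]#[N+:1][O-:6]`. Its reacting chain runs C5, N1, O6: C5 is joined to N1 by a triple bond, N1 carries a formal plus charge and O6 a formal minus charge. The carbonyl carbon of the acetyl group stands directly on C5, which has no hydrogen. The alkyne is `C[C:2]#[C:9]CO`, with a triple bond between C2 and C9 and no hydrogen on either atom. The methylene carbon on C9 carries the hydroxyl group, which places the hydroxyl oxygen two bonds from C9. The carbonyl group and the hydroxyl group lie outside the reacting atoms, and both stay as drawn.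

The two ends of the alkyne carry different groups, so the drawing commits to one orientation. C5-C9 forms between the carbon of the nitrile oxide and the alkyne carbon that bears the hydroxymethyl group. O6-C2 forms between the oxygen of the nitrile oxide and the alkyne carbon that bears the methyl group. C5-N1 and C9-C2, drawn as triple bonds on the left, are ring bonds on the right, and the formal charges on N1 and O6 are gone. The product, `CC(=O)[c:5]1[n:1][o:6][c:2](C)[c:9]1CO`, is an isoxazole: a new five-membered ring of C5, N1, O6, C2 and C9, in which each of the three ring carbons keeps its substituent.

Counted from the separated molecules: electronic energies, gas phase, geometries from B3LYP-D3(BJ)/def2-SVP throughout. 12.9 kcal/mol at M06-2X/def2-TZVP, 10.3 kcal/mol at ωB97M-V/def2-TZVP: this step's barrier moves by -2.6 kcal/mol between the two. For that change the class's median is -2.9 kcal/mol over 111 steps computed alike; eight of ten lie between -3.8 kcal/mol and -1.5 kcal/mol; this step lies inside that span. Add the class's median to a barrier at M06-2X/def2-TZVP: in eight of ten or more of these steps the sum lay within 1.4 kcal/mol of the barrier at ωB97M-V/def2-TZVP; on a next step of the class allow for as much. For this step the sum is 10.0 kcal/mol and the barrier at ωB97M-V/def2-TZVP 10.3 kcal/mol: 0.3 kcal/mol apart, within the allowance; without the median added the miss is 2.6 kcal/mol; this step is itself among the 111 steps counted.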